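Start at the reactant end of the path, where every bond stands as drawn in `Fc1ccc(/[CH:2]=[CH:7]/[CH2:3][Si:1](F)(F)F)cc1`. Read it the way you read any substrate on a page. Si1 carries three fluorines and one carbon, the methylene carbon C3. C3 is joined to C7, C7 is double-bonded to C2, and C2 carries a hydrogen and a benzene ring with a fluorine para to the chain. The double bond is drawn trans. The step as a whole is `Fc1ccc(/[CH:2]=[CH:7]/[CH2:3][Si:1](F)(F)F)cc1>>Fc1ccc([C@@H:2]([CH:7]=[CH2:3])[Si:1](F)(F)F)cc1`. As drawn, from left to right, this step is a 1,3-silyl shift of an allylsilane.

Compare the two sides atom by atom. The ring stays on C2, the three fluorines stay on Si1, and the silicon group moves from one end of the three-carbon chain to the other. Si1-C2 forms and Si1-C3 breaks. C3-C7 rises to a double bond and C7-C2 drops to a single bond, which leaves C3 as the end of a vinyl group and C2 as a new stereocentre carrying the ring, the silicon, a hydrogen and C7.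

Two conventions come before any numbers. For the energies, unless something else is named, barriers are counted from the minimum at the reactant end of the path and given in electronic energy, in the gas phase, at B3LYP-D3(BJ)/def2-SVP. For the bonds, the charges are IAO charges and the bond orders are of Wiberg's kind, in the IAO basis.

Keep your eye on Si1 and on its distance to C2 and C3. 1% of the way along the stretch of the path in which the bonds change, the electronic energy at B3LYP-D3(BJ)/def2-SVP in the gas phase lies 23.7 kcal/mol above the minimum at the reactant end of the path; Si1-C2 measures 2.72 Å (bond order 0.06), Si1-C3 measures 1.87 Å (0.79).

The number a chemist wants next is the height of the climb. How high is it? The calculation gives a barrier that comes to 47.4 kcal/mol above the minimum at the reactant end of the path, in electronic energy at B3LYP-D3(BJ)/def2-SVP in the gas phase. Beside it stands a barrier that comes to 47.6 kcal/mol above the minimum at the reactant end of the path, in electronic energy at ωB97M-V/def2-TZVP//B3LYP-D3(BJ)/def2-SVP in the gas phase.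

Then the place of the top. Where does the transition state lie? 53% of the stretch of the path in which the bonds change lies before the transition state. And where does it stand when you go by the bonds at Si1? Early or late is judged here by the bond orders: on average the two forming and breaking bonds have come 53% of their way at the transition state (early under 40%, late over 60%), which makes it central; the place on the way, in per cent of the stretch, is a second measure. The path runs in one stage.

Back to Si1, now at the close of the stretch. How do Si1-C2 and Si1-C3 stand there? 100% of the way along the stretch of the path in which the bonds change, the electronic energy at B3LYP-D3(BJ)/def2-SVP in the gas phase lies 24.8 kcal/mol above the minimum at the reactant end of the path; Si1-C2 measures 1.89 Å (bond order 0.76), Si1-C3 measures 2.77 Å (0.06). From the point at 100% of that stretch the energy has 18.9 kcal/mol yet to fall to the minimum at the product end of the path. The step carries a 5.9 kcal/mol reaction energy between the minima at the two ends of the path, in electronic energy at B3LYP-D3(BJ)/def2-SVP in the gas phase.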